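One bond has to be made and one broken in `CC(C)[C-:7]([N+:10](C)=[CH2:8])/[CH:5]=[C:1](/C)[CH3:2]>>CC(C)/[C:7]([N:10](C)[CH3:8])=[CH:5]/[C:1](C)=[CH2:2]`. H2-C8 forms. H2-C2 breaks. As drawn, from left to right, this step is a [1,6] shift of hydrogen from a methyl group, cis to the dipole on the far carbon of the vinyl group, to the methylene end of a vinyl azomethine ylide, giving an N-methyl-1-aminodiene.

C2 is a methyl carbon on C1, and C8 is the methylene carbon on N10. The chain between them runs through C1, C5, C7 and N10. In the reactant as drawn, N10 bears a formal positive charge and C7 a formal negative one. As drawn, C2-C1 rises to a double bond and C5-C7 rises to a double bond, while C1-C5 drops to a single bond and N10-C8 drops to a single bond.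

How high is the saddle point between these two structures? From which point is that height counted? And how far does the figure move when the geometries stay and the level changes? The height of one saddle point can be quoted as several different numbers, each correct for what it counts.

The convention comes first: unless something else is named, barriers are counted from the reactant at its lowest located minimum and given in electronic energy, in the gas phase, at ωB97M-V/def2-TZVP//B3LYP-D3(BJ)/def2-SVP. For the climb to the saddle point, the calculation arrives at a barrier that comes to 8.9 kcal/mol in electronic energy above the reactant at its lowest located minimum at ωB97M-V/def2-TZVP//B3LYP-D3(BJ)/def2-SVP in the gas phase.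

A further starting point lies on the path itself: the minimum reached at its reactant end. Counted from there, the step has a barrier that comes to 6.3 kcal/mol in electronic energy above the minimum at the reactant end of the path at ωB97M-V/def2-TZVP//B3LYP-D3(BJ)/def2-SVP in the gas phase.

Next, the geometries stay fixed and the level varies. Keeping the structures of the saddle point and of the minima on both sides as B3LYP-D3(BJ)/def2-SVP gave them, the barrier in electronic energy above the reactant at its lowest located minimum in the gas phase is 6.0 kcal/mol at B3LYP-D3(BJ)/def2-SVP, 9.3 kcal/mol at M06-2X/6-311+G(d,p), 4.4 kcal/mol at PBE0-D3(BJ)/def2-SVP, 6.3 kcal/mol at PBE0-D3(BJ)/def2-TZVP and 8.9 kcal/mol at ωB97M-V/def2-TZVP. The question at this point is how each value stands beside the level that supplied the geometries. In one comparison, from B3LYP-D3(BJ)/def2-SVP to M06-2X/6-311+G(d,p)//B3LYP-D3(BJ)/def2-SVP the barrier, counted from the reactant at its lowest located minimum, rises by 3.3 kcal/mol; both barriers are in electronic energy in the gas phase. In a second, from B3LYP-D3(BJ)/def2-SVP to PBE0-D3(BJ)/def2-SVP//B3LYP-D3(BJ)/def2-SVP the barrier, counted from the reactant at its lowest located minimum, falls by 1.6 kcal/mol; both barriers are in electronic energy in the gas phase. In a third, from B3LYP-D3(BJ)/def2-SVP to PBE0-D3(BJ)/def2-TZVP//B3LYP-D3(BJ)/def2-SVP the barrier, counted from the reactant at its lowest located minimum, moves by 0.3 kcal/mol: the two values count as about the same; both barriers are in electronic energy in the gas phase.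

Where does the step lead? In the product `[CH2:2]=[C:1](C)/[CH:5]=[C:7](/C(C)C)[N:10](C)[CH3:8]`, the former H2 is bonded to C8 and the drawn formal charges are gone. The step has a reaction energy of -27.6 kcal/mol in electronic energy between the minima at the two ends of the path at ωB97M-V/def2-TZVP//B3LYP-D3(BJ)/def2-SVP in the gas phase. The calculation gives a reaction energy of -23.6 kcal/mol in electronic energy between the minima at the two ends of the path at B3LYP-D3(BJ)/def2-SVP in the gas phase.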